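Drawn out, the reaction is `N(S(=O)(=O)c1ccc([C:4]#[CH:7])cc1)c1cc(ccc1)-c1csc(n1)NC(=O)C.c1(ccc(cc1)[N:3]=[N+:8]=[N-:2])OC>>c1(NC(=O)C)nc(cs1)-c1cccc(c1)NS(=O)(c1ccc(cc1)-[c:4]1[n:2][n:8][n:3](-c2ccc(cc2)OC)[cH:7]1)=O`. The alkyne carbons of the substrate are C4, which carries the benzene ring bearing the sulfonyl group, and C7, the terminal carbon with its hydrogen. The azide chain runs N3, N8, N2, with N3 on the anisyl ring and N2 at the terminus. The reaction is a cycloaddition of an azide to a terminal alkyne that gives the 1,4-triazole. In the product C7-N3 and C4-N2 are new bonds, and N8 sits between N3 and N2 in the triazole.

The forecaster was given the drawings, the changing bonds, the method and what was asked, but no number. The forecaster reasoned that the barrier would come mainly from bending both partners. It expected the azide to bend strongly at N8 and the alkyne to bend away from linearity before much bonding was repaid. The forecaster thought the sulfonamide group would lower the alkyne's acceptor orbital a little and the methoxy group would raise the azide's donor orbital. It judged that neither effect would change the character of the step. It reasoned that an electronic energy counted from the separate molecules would carry no thermal or entropic penalty, and that the two large aromatic partners would gain some dispersion contact. The forecaster concluded that these points would bring the barrier slightly down.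

For the forming bonds, the forecaster expected the terminal nitrogen N2 to be the freer end of the azide and to bond ahead of N3. The forecaster also argued that C7 would be easy to reach, and that the aryl ring could stabilise developing character at C4. It judged N3 to be the less reactive end of the azide. It concluded that N2 should have a slight edge, with C4-N2 shorter than C7-N3.

The source of the energies and geometries is a neural network potential, OrbMol v2. The potential approximates ωB97M-V/def2-TZVPD. A small network taught on related steps at the potential's target DFT level corrected geometries and energies alike. From here on, the zero is the isolated molecules, with gas-phase electronic energy. The calculation gives a barrier that comes to 18.2 kcal/mol. The blind guess of 18.0 kcal/mol for the barrier turned out 0.2 kcal/mol too low. For the step as a whole, the two sides differ by a -78.2 kcal/mol reaction energy, between the isolated, relaxed molecules of the two sides. The barrier rests on a single starting conformer.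

Now the bonds themselves. GFN2-xTB gave charges and Wiberg bond orders. The saddle point has C7-N3 with a bond order of 0.26 at the saddle point and C4-N2 with a bond order of 0.25. Inside the two partners there stand C7-C4 with a bond order of 2.52 and N8-N2 with a bond order of 2.10. For scale, the product shows C7-N3 of length 1.35 Å at the path's product end and a C4-N2 distance of 1.36 Å in the path's last minimum.

Turning to the geometry of the saddle point, the computed structure has C7-N3 at 2.11 Å at the saddle point. The forecast of 2.22 Å for C7-N3 was 0.11 Å too long. The other forming bond appears as a C4-N2 distance of 2.17 Å in the transition structure. The forecast of 2.15 Å for C4-N2 came out 0.02 Å too short. The guess that C4-N2 would be shorter than C7-N3 did not hold.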